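Both reactions share one core and one set of bond changes, drawn here for the 4-pyridyl member: `c1cc([C:7]2([C:1](=[O:8])[N-:2][Br:5])CCC2)ccn1>>c1cc([C:7]2([N:2]=[C:1]=[O:8])CCC2)ccn1.[Br-:5]`. A four-membered carbon ring holds C7, C7 carries the carbonyl carbon C1, and C1 carries N2, a negatively charged nitrogen that bears Br5. In both reactions C7-N2 forms, C7-C1 breaks and N2-Br5 breaks; C1-N2 rises to a double bond, bromide leaves, and an isocyanate stays on the four-membered ring.

The 4-fluorophenyl member starts from `[O:8]=[C:1]([N-:2][Br:5])[C:7]1(c2ccc(F)cc2)CCC1`. One group differs, the six-membered ring on C7: a 4-pyridyl group in one member, a 4-fluorophenyl group in the other. The group stands directly on a reacting atom, one that gains a bond to N2 and loses its bond to C1. The atoms that tell the two groups apart lie in the six-membered ring, opposite its link to C7. Two things are open. What does this swap do to the barrier? And what does it do to the bonds at C7 and at N2 at the transition state?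

The barrier comes first. Unless something else is named, an energy here is an electronic energy at ωB97M-V/def2-TZVP on geometries from B3LYP-D3(BJ)/ma-def2-SVP (with p functions on hydrogen) in a conductor-like polarizable continuum model of water and a barrier is counted from the reactant at its lowest located minimum; the geometries were optimised in that medium too. In the calculation, going from the 4-pyridyl member to the 4-fluorophenyl member lowers the barrier in electronic energy above the reactant at its lowest located minimum at ωB97M-V/def2-TZVP//B3LYP-D3(BJ)/ma-def2-SVP (with p functions on hydrogen) in a conductor-like polarizable continuum model of water by 1.1 kcal/mol, from 20.0 kcal/mol to 18.9 kcal/mol.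

Now the transition states. By bond order is meant the Wiberg bond order in the IAO basis, by charge the IAO charge, at B3LYP-D3(BJ)/ma-def2-SVP (with p functions on hydrogen). Where on the path do they stand? As computed, the transition state is central in both members.

C7 carries the changed group and two of the bonds drawn as changing, so those two are the ones to compare at the outset. Which of C7-N2 and C7-C1 has come further? At the transition state of the 4-pyridyl member, C7-N2 is less advanced than C7-C1, and C7-C1 is further along than C7-N2 at the transition state of the 4-fluorophenyl member.

The third bond sits at N2, the atom that receives C7 and gives up Br5. How does N2-Br5 stand against the two bonds at C7? At the transition state of the 4-pyridyl member, N2-Br5 is further along than C7-N2, and at the transition state of the 4-pyridyl member, C7-C1 is less advanced than N2-Br5. In the other reaction, N2-Br5 is further along than C7-N2 at the transition state of the 4-fluorophenyl member, and N2-Br5 is further along than C7-C1 at the transition state of the 4-fluorophenyl member.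

What of the overall progress, the charges on the reacting atoms and how evenly the bonds change? The two members are about the same in the mean share of their change in bond order that the three forming and breaking bonds have made, the charge on C7, the charge on C1, the charge on N2, the charge on Br5 and the synchronicity, all at the transition state.

Where does each step end, with bromide and the isocyanate apart? The reaction energy in electronic energy between the separate, relaxed molecules of the two sides at ωB97M-V/def2-TZVP//B3LYP-D3(BJ)/ma-def2-SVP (with p functions on hydrogen) in a conductor-like polarizable continuum model of water for the 4-pyridyl member, -37.0 kcal/mol, is higher than that for the 4-fluorophenyl member, -38.2 kcal/mol.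

How far does the effect of the group on C7 hang on the method behind the energies? The barrier in electronic energy above the reactant at its lowest located minimum at B3LYP-D3(BJ)/ma-def2-SVP (with p functions on hydrogen) in a conductor-like polarizable continuum model of water for the 4-fluorophenyl member, 13.3 kcal/mol, is lower than that for the 4-pyridyl member, 14.8 kcal/mol.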